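Halogens sit on the reacting end of the chain in `F/[CH:2]=[C:1](\Cl)[CH+][CH:6]=[CH2:7]>>F[C@H:2]1[CH2:7][CH+:6]C=[C:1]1Cl`: C2 bears a fluorine and a hydrogen, its neighbour C1 bears a chlorine, and the two halogens are drawn on the same side of the C1-C2 double bond. As drawn, from left to right, this step is a 4 pi electrocyclic ring closure of a pentadienyl cation.

The reactant is an open chain of five carbons: C2, C1, an unlabelled carbon, C6 and C7. The formal positive charge stands on the unlabelled carbon, which carries one hydrogen and links C1 to C6. Each neighbour of this charged carbon belongs to a double bond: C1-C2 on one side and C7-C6 on the other. C6 carries one hydrogen, and C7 is a methylene end with two hydrogens. The two ends of the chain are therefore C2, with its fluorine, and C7, with no substituent. The chlorine stands one atom in from the end, directly beside the charged carbon. The two halogens are the only substituents on the chain.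

C7-C2 forms as a new carbon-carbon single bond, and this joins the two ends of the chain. C7-C6 drops to a single bond. C1-C2 drops to a single bond.

The product has a new five-membered ring of carbons. C2 is now a saturated ring carbon with its fluorine and hydrogen, drawn as a stereocentre of defined configuration, and C7 is a ring methylene. A ring double bond joins C1, still bearing chlorine, to the unlabelled carbon, and the formal positive charge is drawn on C6.

The geometries come from B3LYP-D3(BJ)/def2-SVP; the barriers, electronic energies in the gas phase, count from the reactant at its lowest located minimum. The barrier of this step: 14.5 kcal/mol at B3LYP/def2-SVP; 13.1 kcal/mol at B3LYP-D3(BJ)/def2-SVP; the move, -1.4 kcal/mol. In its class, 188 steps computed alike, the same change comes to -1.3 kcal/mol in the median and to between -2.4 kcal/mol and -0.2 kcal/mol in eight of ten: this step lies inside that span. Add the class's median to a barrier at B3LYP/def2-SVP: in eight of ten or more of these steps the sum lay within 1.1 kcal/mol of the barrier at B3LYP-D3(BJ)/def2-SVP; on a next step of the class allow for as much. This step's own sum, 13.2 kcal/mol, misses its barrier at B3LYP-D3(BJ)/def2-SVP by 0.1 kcal/mol: within the allowance; without the median added the miss is 1.4 kcal/mol; this step is one of the 188 steps counted.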